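Start with the groups on and next to the reacting atoms, which you can read off the drawing: `C/[N:7]=[CH:1]/[CH:9]=[CH:8]\[O:2][C:3](=O)c1cccc([N+](=O)[O-])c1>>C[N:7](/[CH:1]=[CH:9]\[CH:8]=[O:2])[C:3](=O)c1cccc([N+](=O)[O-])c1`. The step drawn here, read from left to right, is a 1,5-shift of an acyl group from oxygen to nitrogen. What sits at the reacting atoms on the left? N7 is an imine nitrogen: it carries a methyl group and is doubly bonded to C1. C3 is a carbonyl carbon: besides its carbonyl oxygen it bears a benzene ring with a nitro group at the meta position, and its third bond runs to O2, the ester oxygen. O2 is bonded to C8, C8 is doubly bonded to C9, and C9 is singly bonded to C1. Each of C1, C9 and C8 carries one hydrogen. How many atoms lie along the chain from N7 to O2? Five: N7, C1, C9, C8 and O2. Which bonds must form and break? N7-C3 forms and O2-C3 breaks, as C3 passes from O2 to N7. And what happens along the chain? N7-C1 drops to a single bond, C1-C9 rises to a double bond, C9-C8 drops to a single bond, and C8-O2 rises to a double bond. What do you have on the right? N7 is now an amide nitrogen with three carbon neighbours: the methyl carbon, C1 and C3. C8 and O2 are now an aldehyde group, bonded to C9. No structure was relaxed in a solvent model: each such model acts on the gas-phase geometries as they are; the level is B3LYP-D3(BJ)/def2-SVP throughout, and the kind of energy is electronic; the zero of every barrier is the reactant at its lowest located minimum. This step's barrier is 11.5 kcal/mol in the gas phase and 7.9 kcal/mol in a conductor-like polarizable continuum model of acetonitrile; that makes a shift of -3.6 kcal/mol. Looking at all 155 counted steps of this class, the barrier shifts by a median of -1.8 kcal/mol, in eight of ten steps by -2.9 kcal/mol to -0.5 kcal/mol; this step, itself counted, lies below that span. When a further step of the class is taken up, its barrier in the gas phase less 1.8 kcal/mol stands for the one in the conductor-like model of acetonitrile, in most cases within 1.3 kcal/mol, the farthest that the span runs from its median; what the margin covers is the shift's spread among the counted steps, not a model's error; at 1.3 kcal/mol the margin is over half of the median's 1.8 kcal/mol: the rule says which way the barrier shifts rather than how far. Carried out on this step, the rule gives 11.5 kcal/mol less 1.8 kcal/mol, that is 9.7 kcal/mol, while the conductor-like model of acetonitrile gives 7.9 kcal/mol, and that leaves 1.8 kcal/mol, outside the margin; the barrier in the gas phase, left as it is, lies 3.6 kcal/mol from the value computed in the conductor-like model of acetonitrile.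

How often such an estimate holds was counted on some computed cases of the class; for further cases it may hold less often.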